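`C1CC1[NH2+:9][BH3-:3].C1CC([N:2]=[CH2:6])C1>>C1CC1[NH:9][BH2:3].C1CC([NH:2][CH3:6])C1`

`C1CC1[NH2+:9][BH3-:3].Fc1ccccc1[N:2]=[CH2:6]>>C1CC1[NH:9][BH2:3].Fc1ccccc1[NH:2][CH3:6]`

Each of the two reactions drawn here, read from left to right, is a transfer of two hydrogens from an amine borane to an imine.

The amine borane is the same molecule in the cyclobutyl member and the 2-fluorophenyl member: N9 carries a three-membered cyclopropyl ring and two hydrogens, one of them H9, and is bonded to B3, which holds three hydrogens, one of them H3. As drawn, N9 bears a formal positive charge and B3 a formal negative one. The imine of each member has a double bond between N2 and the methylene carbon C6. The bond changes are common to both members: H9-N9 breaks and H9-N2 forms, B3-H3 breaks and H3-C6 forms, and C6-N2 drops to a single bond. The one group that is changed sits directly on N2, an atom that gains a bond to the former H9. In the cyclobutyl member, a saturated four-membered carbon ring is attached to N2 through one ring carbon. In the 2-fluorophenyl member, a benzene ring is attached to N2, with fluorine on the ring carbon adjacent to the point of attachment. The products are an aminoborane, in which N9 keeps the cyclopropyl ring and one hydrogen and B3 keeps two hydrogens, and a secondary amine, in which N2 carries the former H9, the methyl group built on C6, and the changed group.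

At 1.0 kcal/mol or less a gap counts as too close to call; a barrier means, for both members, the height above the separated molecules; electronic energy and the gas phase apply to every barrier here; each structure is the one optimised at B3LYP-D3(BJ)/def2-SVP, whatever the level of its energy. At M06-2X/def2-TZVP the calculation gives 11.0 kcal/mol for the cyclobutyl member and 4.5 kcal/mol for the 2-fluorophenyl member, a gap of 6.5 kcal/mol with the 2-fluorophenyl member as the lower. The barriers at ωB97M-V/def2-TZVP are 12.5 kcal/mol for the cyclobutyl member and 5.9 kcal/mol for the 2-fluorophenyl member, a gap of 6.6 kcal/mol with the 2-fluorophenyl member as the lower. Going from M06-2X/def2-TZVP to ωB97M-V/def2-TZVP, the barrier of the cyclobutyl member moves by +1.5 kcal/mol, that of the 2-fluorophenyl member by +1.4 kcal/mol; the gap between the two, counted as the 2-fluorophenyl member's barrier less the cyclobutyl member's, changes from -6.5 kcal/mol to -6.6 kcal/mol, by 0.1 kcal/mol. Across 149 counted pairs of 124 reactions in this class, the median size of a barrier's move is 1.8 kcal/mol, that of a gap's move 0.2 kcal/mol; 0.5 kcal/mol or less is the move of eight gaps in ten; of the 92 pairs whose gap is called at M06-2X/def2-TZVP, the order at ωB97M-V/def2-TZVP is the same in 84, the reverse in none and too close to call in 8; the class's count takes in this pair too. When a further pair of the class is taken up, the gap at ωB97M-V/def2-TZVP is estimated as the gap at M06-2X/def2-TZVP, plus or minus 0.5 kcal/mol in eight cases of ten; the barriers themselves move at least twice as far: 1.8 kcal/mol in the median against 0.2 kcal/mol; none of these numbers says how accurate either level is. Worked on this pair: a move of 0.1 kcal/mol, within the allowance of 0.5 kcal/mol; and the order stands: the lower barrier is the 2-fluorophenyl member's at M06-2X/def2-TZVP and at ωB97M-V/def2-TZVP.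

How often such an estimate holds was counted on some computed cases of the class; for further cases it may hold less often.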